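Let us begin with what the forecaster could see, and what it could not. It had the structures, the bonds that change, the level and the medium; it saw no number of the calculation. Here is the step on our board: `C[C@@H:7]([CH2:4][CH:8]=[CH2:1])[C:3](F)=[CH2:5]>>C/[CH:7]=[C:3](\F)[CH2:5][CH2:1][CH:8]=[CH2:4]`. As drawn, from left to right, this step is a Cope rearrangement.

We read the left side together. There is a chain of six carbons, running C1, C8, C4, C7, C3, C5. C1-C8 is a double bond, and so is C3-C5. C7 bears a methyl group and C3 bears a fluorine. The right side tells us what has to happen. C4-C7 breaks and C1-C5 forms. C8-C4 rises to a double bond and C7-C3 rises to a double bond, while C1-C8 and C3-C5 each drop to a single bond.

No length and no energy stands on the board yet, and we follow the reasoning from the structures alone. The forecaster reasoned that C7 should take on partial allylic character at the transition state. It reasoned that the methyl group on C7 would support that character and stretch C4-C7. The forecaster thought that the fluorine on C3 should slightly tighten the geometry and offset part of that loosening. It expected a balanced transition state with C4-C7 a touch shorter than C1-C5 since the methyl group would keep C7 engaged with C4. The forecaster reasoned that a mildly favourable step would leave the saddle point near the middle. For the barrier it expected a value slightly lowered by the methyl group from that of the unsubstituted parent.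

Now we put numbers on the board, beginning with the bond that goes. The calculation has C4-C7 measuring 1.55 Å at the reactant end of the path. Then the saddle point has C4-C7 measuring 2.07 Å at the transition state. The forecast of 2.05 Å for C4-C7 turned out 0.02 Å too short, which counts as a hit.

We turn to the bond that forms. The computed product has C1-C5 measuring 1.54 Å at the product end of the path. At the saddle point we read C1-C5 measuring 2.09 Å at the transition state. On that distance, the forecast of 2.12 Å for C1-C5 turned out 0.03 Å too long, which counts as a hit. C1-C5 at the transition state, 2.09 Å, and C4-C7, 2.07 Å, are about the same.

Next we ask what the passage costs, and we fix our convention for energies. What follows is electronic energy at ωB97M-V/def2-TZVP on geometries from B3LYP-D3(BJ)/def2-SVP in the gas phase, with each barrier counted from the minimum at the reactant end of the path, wherever nothing else is named. For the step as a whole we have a reaction energy of -1.1 kcal/mol in electronic energy between the minima at the two ends of the path at ωB97M-V/def2-TZVP//B3LYP-D3(BJ)/def2-SVP in the gas phase. The climb comes out as a barrier of 38.0 kcal/mol in electronic energy above the minimum at the reactant end of the path at ωB97M-V/def2-TZVP//B3LYP-D3(BJ)/def2-SVP in the gas phase. The blind forecast of 32.0 kcal/mol for the barrier in electronic energy above the minimum at the reactant end of the path at ωB97M-V/def2-TZVP//B3LYP-D3(BJ)/def2-SVP in the gas phase turned out 6.0 kcal/mol too low.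

How far have the bonds come at the saddle point? We need one more convention for that question. Charges are IAO charges and bond orders are Wiberg bond orders in the IAO basis, at B3LYP-D3(BJ)/def2-SVP. The two sigma bonds in play stand at a bond order of 0.46 for C1-C5 at the transition state and a bond order of 0.48 for C4-C7. The two links that end up double carry a bond order of 1.43 for C8-C4 and a bond order of 1.36 for C7-C3. The two drawn double on the left carry a bond order of 1.45 for C1-C8 and a bond order of 1.42 for C3-C5. Put on a common footing, C1-C5 stands at 47% of its change in bond order, and C4-C7 stands at 51% of its change in bond order. The two forming and breaking bonds have made 49% of their change in bond order on average. At the transition state, C4-C7 and C1-C5 are about equally far along. The path runs in one stage. The blind forecast that the transition state would be central holds: this is a central transition state.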